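Take this reaction, everyone: `C[C:1](C)=[C:2]=O.CSC=[C:8]=[O:9]>>CS/C=[C:8]1/[C:1](C)(C)[C:2](=O)[O:9]1`. Which bonds have to be made? C1-C8 forms and C2-O9 forms, two new bonds and no others. Which have to give way? None breaks outright: C1-C2 drops to a single bond, and C8-O9 drops to a single bond.

Now read the two partners atom by atom. In the left-hand molecule, C1 carries two methyl groups and is double-bonded to C2, and C2 is double-bonded to an unlabelled oxygen. That makes it a ketene, with C2 in the middle of the chain of three atoms. The right-hand molecule is a ketene too. C8 stands in the middle of its chain, O9 is its oxygen, and at the other end stands a carbon with one hydrogen and a methylthio group. Each partner spends one double bond, and each keeps one.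

What does each keep? The oxygen on C2 keeps its double bond and ends up as a carbonyl group. The carbon bearing the sulfur stays double-bonded to C8, and in the product that double bond stands outside the ring.

Which ring? Trace it in the product: C1 to C2, C2 to O9, O9 to C8, C8 back to C1. You have a four-membered ring with one oxygen in it. C1 now has four carbon neighbours: its two methyl groups, C2 and C8. Does anything leave? Every atom of both partners ends up in the one product, and neither side bears a formal charge.

The drawing gives you the two ends of the step. How high is the pass between them?

Energies are electronic, at B3LYP-D3(BJ)/def2-SVP; the barrier is counted from the complex of the two partners; each number in a solvent rests on single points at the gas-phase geometries and is set against the gas phase; 0.5 kcal/mol or less counts as about the same.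

For this step the calculation gives a barrier of 19.4 kcal/mol in the gas phase.

For acetonitrile, the conductor-like model lowers the barrier by 6.9 kcal/mol; SMD lowers it by 6.9 kcal/mol.

For toluene, the conductor-like model lowers the barrier by 3.5 kcal/mol; SMD lowers it by 2.9 kcal/mol.

Acetonitrile leaves the barrier 3.4 kcal/mol below where toluene leaves it, both in the conductor-like model.

Charges are IAO charges.

The labelled atoms are, as drawn, C1 with its two methyl groups, C2 of the same partner, and C8 and O9 of the other partner, and at them C1-C8 and C2-O9 form and C1-C2 and C8-O9 each drop to a single bond.

The labelled atoms bear about as much charge, whatever its sign, at the transition state as at the reactant end of the path.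

In every 100 steps computed alike whose labelled atoms bear about as much charge, signs aside, at the transition state, acetonitrile in the conductor-like model lowers the barrier in 51, raises it in 16 and leaves it about the same in 33: this step belongs to the 51 with the lower barrier; in SMD acetonitrile lowers this step's barrier.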